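`CC(C)/[CH:4]=[S+:1]/[O-:8].c1coc([C:2]#[CH:3])c1`

The question is how high the barrier of one cycloaddition stands when the group on C2 of a terminal alkyne is varied across five members, and which other computed quantities change from member to member.

All five alkynes carry a hydrogen on C3 and the varied group on C2. The other molecule, `CC(C)/[CH:4]=[S+:1]/[O-:8]`, is the same throughout: C4 bears an isopropyl group and a hydrogen, and it is joined to S1, which bears O8. For the 2-furyl member the reaction is `CC(C)/[CH:4]=[S+:1]/[O-:8].c1coc([C:2]#[CH:3])c1>>CC(C)[C@H:4]1[S:1][O:8][C:2](c2ccco2)=[CH:3]1`. In every member two bonds form, C4-C3 and O8-C2, while C4-S1 drops to a single bond and C3-C2 drops to a double bond. At the transition state the reacting atoms C4, C3, C2, O8 and S1 form a ring of five atoms.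

The varied group sits on C2, the atom that takes up O8, and C3, the atom that takes up C4, is its direct neighbour. As drawn, the members fall into three sets. The 2-furyl member `[CH:3]#[C:2]c1ccco1` and the oxazol-2-yl member `[CH:3]#[C:2]c1ncco1` join C2 to a five-membered ring through a ring carbon. In the 2-furyl ring that carbon stands next to the ring oxygen, and in the oxazol-2-yl ring it lies between the ring oxygen and the ring nitrogen. The cyclopropyl member `[CH:3]#[C:2]C1CC1` and the ethyl member `[CH:3]#[C:2]CC` join C2 to a carbon that bears hydrogen. That carbon belongs to a three-membered ring in the cyclopropyl group and to an open chain in the ethyl group. The trifluoromethyl member `[CH:3]#[C:2]C(F)(F)F` joins C2 to a carbon bearing three fluorines.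

From the structures alone, the forecaster reasoned that a group on C2 that withdraws electrons would make C3 electrophilic and would lower the acceptor orbital of the alkyne. The forecaster judged the trifluoromethyl group the strongest acceptor, and it expected this group to give the lowest barrier. The oxazol-2-yl ring should come next, since it should both withdraw and conjugate. The 2-furyl ring was expected to stand behind it, because that ring should push the acceptor orbital back up. The two alkyl groups should act as donors and should raise the barrier. The bent bonds of the cyclopropyl group might stabilise charge at C2, so the forecaster expected that group to be a little easier than ethyl. The ethyl group should offer only weak inductive donation, and it would then have the highest barrier of the five.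

For the energies, barriers are counted from the separated molecules; unless something else is named they are given in electronic energy, in the gas phase, at ωB97M-V/def2-TZVP//B3LYP-D3(BJ)/def2-SVP. The blind forecast that the barriers would rise in the order the trifluoromethyl member, the oxazol-2-yl member, the 2-furyl member, the cyclopropyl member and the ethyl member holds as far as the calculation tells them apart: in rising order of the barrier in electronic energy above the separated molecules at ωB97M-V/def2-TZVP//B3LYP-D3(BJ)/def2-SVP in the gas phase: the trifluoromethyl member, 19.2 kcal/mol; the ethyl member, 20.4 kcal/mol, and the cyclopropyl member, 20.6 kcal/mol, and the oxazol-2-yl member, 20.8 kcal/mol, and the 2-furyl member, 20.9 kcal/mol, about the same. The series covers a range of 1.7 kcal/mol between the lowest and the highest value of the barrier in electronic energy above the separated molecules at ωB97M-V/def2-TZVP//B3LYP-D3(BJ)/def2-SVP in the gas phase in the series.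

Now the reaction energies. The calculation finds a reaction energy for the trifluoromethyl member of -57.6 kcal/mol in electronic energy between the separate, relaxed molecules of the two sides at ωB97M-V/def2-TZVP//B3LYP-D3(BJ)/def2-SVP in the gas phase. Beside it stands a reaction energy for the ethyl member of -54.7 kcal/mol in electronic energy between the separate, relaxed molecules of the two sides at ωB97M-V/def2-TZVP//B3LYP-D3(BJ)/def2-SVP in the gas phase. A third value is a reaction energy for the cyclopropyl member of -54.3 kcal/mol in electronic energy between the separate, relaxed molecules of the two sides at ωB97M-V/def2-TZVP//B3LYP-D3(BJ)/def2-SVP in the gas phase. The two five-membered rings bring a reaction energy for the oxazol-2-yl member of -55.7 kcal/mol in electronic energy between the separate, relaxed molecules of the two sides at ωB97M-V/def2-TZVP//B3LYP-D3(BJ)/def2-SVP in the gas phase. The set is completed by a reaction energy for the 2-furyl member of -55.5 kcal/mol in electronic energy between the separate, relaxed molecules of the two sides at ωB97M-V/def2-TZVP//B3LYP-D3(BJ)/def2-SVP in the gas phase.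

What does the transition state itself look like? Charges are IAO charges and bond orders are Wiberg bond orders in the IAO basis, at B3LYP-D3(BJ)/def2-SVP. The transition state is early in all five members. In figures, the two forming bonds have made 27% of their change in bond order on average at the transition state of the 2-furyl member; the two forming bonds have made 28% of their change in bond order on average at the transition state of the trifluoromethyl member; the two forming bonds have made 29% of their change in bond order on average at the transition state of the cyclopropyl member. For the remaining two, the two forming bonds have made 29% of their change in bond order on average at the transition state of the oxazol-2-yl member, and the two forming bonds have made 30% of their change in bond order on average at the transition state of the ethyl member.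

Now the two forming bonds, one at a time. In rising order of the length of C4-C3 at the transition state: the 2-furyl member, 2.05 Å, and the oxazol-2-yl member, 2.06 Å, about the same; the cyclopropyl member, 2.11 Å; the ethyl member, 2.15 Å; the trifluoromethyl member, 2.23 Å. At the oxygen side of the ring, in rising order of the length of O8-C2 at the transition state: the trifluoromethyl member, 2.15 Å; the ethyl member, 2.29 Å; the cyclopropyl member, 2.37 Å; the oxazol-2-yl member, 2.53 Å; the 2-furyl member, 2.72 Å.

How evenly do the two bonds change? In rising order of the synchronicity at the transition state: the 2-furyl member, 0.48; the oxazol-2-yl member, 0.56; the cyclopropyl member, 0.69; the ethyl member, 0.76; the trifluoromethyl member, 0.88. Three members carry a particular fact on this pair of bonds. At the transition state of the 2-furyl member, O8-C2 is less advanced than C4-C3; at the transition state of the oxazol-2-yl member, O8-C2 is less advanced than C4-C3; at the transition state of the cyclopropyl member, O8-C2 is less advanced than C4-C3.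

The remaining quantity is the charge on the two alkyne carbons. In rising order of the charge on C3 at the transition state: the ethyl member, -0.27 e, and the cyclopropyl member, -0.26 e, about the same; the trifluoromethyl member, -0.21 e, and the 2-furyl member, -0.20 e, and the oxazol-2-yl member, -0.19 e, about the same. The neighbouring atom C2 carries 0.00 e on C2 at the transition state of the 2-furyl member, 0.01 e on C2 at the transition state of the oxazol-2-yl member and -0.02 e on C2 at the transition state of the trifluoromethyl member. The two remaining members show 0.05 e on C2 at the transition state of the cyclopropyl member and 0.06 e on C2 at the transition state of the ethyl member.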